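Bonds to make in `C1C[N+:5]([O-:1])=[CH:9]C1.CCC[C:6]#[N:3]>>CCC[C:6]1=[N:3][C@@H:9]2CCC[N:5]2[O:1]1`: C9-N3 and O1-C6. The step drawn here, read from left to right, is a 1,3-dipolar cycloaddition of a nitrone to a nitrile.

The nitrone is `[O-:1][N+:5]1=[CH:9]CCC1`, a five-membered ring built from N5, C9 and three methylene carbons. Its reacting unit is the chain O1, N5, C9. O1 is terminal and bears the formal negative charge, N5 bears the formal positive charge, and N5 and C9 share a double bond inside the ring. C9 also carries one hydrogen and one ring methylene, and N5 is joined to the ring methylene on its other side.

The nitrile is `CCC[C:6]#[N:3]`, butanenitrile. C6 and N3 share a triple bond, N3 is the terminal atom, and C6 carries a straight propyl chain. No formal charge is drawn anywhere on this molecule.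

The pairing is the carbon end of the nitrone with the nitrogen of the cyano group, and the oxygen end of the nitrone with the carbon of the cyano group. Two bonds form, C9-N3 and O1-C6, and no drawn bond breaks. C9-N5 drops to a single bond. N3-C6 drops to a double bond. O1-N5 is drawn single on both sides of the arrow. At the saddle point the reacting atoms O1, N5, C9, N3 and C6 form a ring of five atoms.

New in the product `CCC[C:6]1=[N:3][C@@H:9]2CCC[N:5]2[O:1]1` is a second five-membered ring, fused to the old one along C9-N5 and closed through O1-C6 and C9-N3. The formal charges are gone, N3 now bears a bond to C9, and C9 is a stereocentre with its one hydrogen, drawn as a single configuration. The propyl chain stays on C6.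

In this class two molecules meet at the saddle point; level, geometries and harmonic frequencies: B3LYP-D3(BJ)/def2-SVP; ideal gases, 298.15 K, 1 atm each; barriers count from the separated molecules. Added here are the changes in zero-point energy and thermal enthalpy and the entropy term, which is minus the temperature times the change in entropy. 7.9 kcal/mol in electronic energy, 22.0 kcal/mol in free energy: a correction of +14.1 kcal/mol. The entropy term alone comes to +13.3 kcal/mol: at the saddle point two molecules move as one unit, and free motion has turned into vibration. Over 49 counted reactions of the class: a median of +14.1 kcal/mol, +13.5 kcal/mol to +14.8 kcal/mol for four in five; here it lies inside that range. Among these reactions a correction of +14.1 kcal/mol brought the electronic barrier to the one in free energy, within a margin of 0.7 kcal/mol, in at least four cases in five. 7.9 kcal/mol plus 14.1 kcal/mol makes 22.0 kcal/mol; computed: 22.0 kcal/mol; the gap, 0.0 kcal/mol, lies inside the margin.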